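I begin with what the forecaster could see. It had the structures, the bonds that change and the question. It had no number from the calculation. I take up the same view. The reaction as drawn is `N1CN(C)c2c(cc(cc2)C(=O)O[c:1]2ccc[c:3](C)[cH:4]2)S1(=O)=O.[CH3:5]>>c1(ccc2N(CNS(=O)(=O)c2c1)C)C(=O)O[C:1]1=CC=C[C:3]([C@H:4]1[CH3:5])C`. The substrate stands on the left beside the methyl radical. The step is an addition of a small carbon radical to a carbon of a six-membered aromatic ring. I read the ring next. C1 carries the ester oxygen. C3 carries a methyl group. C4 lies between them and carries hydrogen. The carbon of the methyl radical is C5. One bond forms, C4-C5. In the product C4 bears hydrogen and C5, and the ring is drawn with two double bonds.

Now the forecaster's reasoning. The forecaster reasoned that attack on C4 would give a cyclohexadienyl radical. It expected the unpaired electron to be shared over C3, C1 and the ring carbon para to C4. The forecaster argued that losing the aromatic ring would cost much of the energy gained from the new bond. The step should then be only moderately exothermic. The methyl group on C3 and the oxygen on C1 should help the radical site a little. The forecaster reasoned that the same two groups would also hinder the approach slightly, and it judged that these effects should nearly cancel. The distant sulfonyl group should hardly matter. The barrier should then lie close to the one for plain benzene. The forecaster concluded that a moderate energy release should mean an early transition state. It expected the forming C4-C5 bond to be long there.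

I take the energies, then the bonds. For the energies, the scale is gas-phase electronic energy, from the separated molecules. The neural network potential OrbMol v2 provided both geometries and energies. This step has a barrier of 7.7 kcal/mol. The blind forecast of 8.5 kcal/mol for the barrier proved 0.8 kcal/mol too high. For the whole step I note a -17.7 kcal/mol reaction energy, between the isolated, relaxed molecules of the two sides. The path began from one starting conformer.

Now the ring. In the product C3-C4 and C1-C4 are drawn as single bonds. The calculation returns C3-C4 measuring 1.39 Å at the start of the path, C3-C4 measuring 1.42 Å at the saddle point and C3-C4 measuring 1.51 Å at the product end. Its neighbour has C1-C4 of length 1.38 Å at the path's reactant end, C1-C4 measuring 1.41 Å at the transition state and C1-C4 measuring 1.49 Å at the path's product end. One bond remains, the new one. I read C4-C5 measuring 1.55 Å at the product end of the path and C4-C5 measuring 2.19 Å in the transition state. The guess of 2.27 Å for C4-C5 ended up 0.08 Å too long. The potential imitates ωB97M-V/def2-TZVPD. The energy of the separated reactants was raised by four tenths of a kcal/mol, a correction fitted to DFT on similar steps.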